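`[H]/N=[CH:6]\[C:9](=[C:2](/O)C(=O)O)[NH2:1]`

What sits at the reacting atoms of this step? You can read it off the drawing: a hydroxyl group and a carboxylic acid group on C2, an amino group on C9 with N1 as its nitrogen, and at C6 the carbon of an imine, bonded to C9: `[H]/N=[CH:6]\[C:9](=[C:2](/O)C(=O)O)[NH2:1]>>[H]/N=[CH:6]\[C:2](O)(C(=O)O)[C-:9]=[NH2+:1]`.

A carbon-carbon bond forms, a carbon-carbon bond breaks, a carbon-nitrogen single bond becomes a double bond and a carbon-carbon double bond becomes a single bond: this step and the other members of its class, steps that start from one molecule, taken from a public data set and computed anew, share this pattern of bonds. Membership goes by the changing bonds and by which of them share an atom, not by what else the molecule bears; the largest member has 10 non-hydrogen atoms.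

Now take the reactant atom by atom. It is an open chain with no ring, and its carbon-carbon double bond joins C2 to C9. C9 has three neighbours: C2, N1 and C6. C2 has three as well: C9, the hydroxyl oxygen and the carbon of the carboxylic acid group.

How many bonds form and how many break? One of each, and both involve C6: C2-C6 forms and C9-C6 breaks. What happens to the other two bonds? C9-N1 rises to a double bond, and C2-C9 drops to a single bond.

What is new in the product? C2 now bears four groups: the hydroxyl group, the carboxylic acid group, the imine carbon C6 and C9. C9 has two neighbours, C2 and N1, and a formal negative charge. N1 bears two hydrogens and a formal positive charge.

And the saddle point? There, three of the four labelled atoms, C2, C6 and C9, form a ring, and N1 lies outside it.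

In this class one molecule passes through the saddle point; its barriers here are measured from the minimum at the reactant end of the path, at B3LYP-D3(BJ)/def2-SVP, on that level's own geometries and harmonic frequencies, the gas ideal at 1 atm, 298.15 K. To the electronic barrier are added the changes in zero-point energy and thermal enthalpy and the entropy term, which is minus the temperature times the change in entropy. This step's barrier goes from 62.7 kcal/mol in electronic energy to 61.2 kcal/mol in free energy: by -1.5 kcal/mol. -1.6 kcal/mol is the median correction over 110 of the class's steps, and -2.5 kcal/mol to -0.8 kcal/mol holds four in five of them; the step told here lies inside that range. The rule to carry over: electronic barrier less 1.6 kcal/mol gives the barrier in free energy, within 0.9 kcal/mol for at least four in five counted steps. Here: 61.1 kcal/mol with the median correction, 61.2 kcal/mol by the calculation: 0.1 kcal/mol apart, inside the margin.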